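`CC(=O)c1ccc[c:8]([O:2]/[C:4](C)=[N:3]/C)c1`

The ring carbon C8 carries the oxygen O2, and O2 is bonded to C4, which stands in a carbon-nitrogen double bond with N3. C4 also bears a methyl group, and N3, at the other end of that double bond, bears a methyl group of its own. On the benzene ring an acetyl group stands meta to C8, and the change as drawn leaves it untouched. Written with labels, the step is `CC(=O)c1ccc[c:8]([O:2]/[C:4](C)=[N:3]/C)c1>>CC(=O)c1ccc[c:8]([N:3](C)[C:4](C)=[O:2])c1`. As drawn, from left to right, this step is a Chapman rearrangement.

Reading across the arrow, C8-N3 forms and C8-O2 breaks. C4-N3 drops to a single bond and O2-C4 rises to a double bond, so the aromatic ring has passed from O2 to N3, and C4 ends as the carbonyl carbon of an amide. N3 then holds three carbons: C8, C4 and its methyl carbon.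

How high is the barrier to this passage of the ring? From which point on the energy profile is it counted? Does the number stay put when the functional and the basis set change while the geometries are kept? Barriers are counted from the reactant at its lowest located minimum; unless something else is named they are given in electronic energy, in the gas phase, at ωB97M-V/def2-TZVP//B3LYP-D3(BJ)/def2-SVP. The passage of the ring from O2 to N3 has a barrier in electronic energy above the reactant at its lowest located minimum at ωB97M-V/def2-TZVP//B3LYP-D3(BJ)/def2-SVP in the gas phase that comes to 40.0 kcal/mol.

The minimum at the reactant end of the path is a starting point of its own. The same saddle point carries a barrier in electronic energy above the minimum at the reactant end of the path at ωB97M-V/def2-TZVP//B3LYP-D3(BJ)/def2-SVP in the gas phase that comes to 40.8 kcal/mol.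

Next comes the level of theory. Keeping the structures of the saddle point and of the minima on both sides as B3LYP-D3(BJ)/def2-SVP gave them, the barrier in electronic energy above the reactant at its lowest located minimum in the gas phase is 40.7 kcal/mol at B3LYP-D3(BJ)/def2-SVP, 40.5 kcal/mol at B3LYP-D3(BJ)/6-31G(d), 44.0 kcal/mol at M06-2X/6-31G(d), 40.1 kcal/mol at ωB97X-D/6-311+G(d,p) and 40.0 kcal/mol at ωB97M-V/def2-TZVP. Staying with the same functional, set against B3LYP-D3(BJ)/def2-SVP, B3LYP-D3(BJ)/6-31G(d)//B3LYP-D3(BJ)/def2-SVP moves the barrier, counted from the reactant at its lowest located minimum, by 0.2 kcal/mol, which counts as about the same, both in electronic energy in the gas phase. Turning to another functional, set against B3LYP-D3(BJ)/def2-SVP, M06-2X/6-31G(d)//B3LYP-D3(BJ)/def2-SVP raises the barrier, counted from the reactant at its lowest located minimum, by 3.4 kcal/mol, both in electronic energy in the gas phase. On the same footing, set against B3LYP-D3(BJ)/def2-SVP, ωB97X-D/6-311+G(d,p)//B3LYP-D3(BJ)/def2-SVP moves the barrier, counted from the reactant at its lowest located minimum, by 0.6 kcal/mol, which counts as about the same, both in electronic energy in the gas phase.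

Where does the step lead? The step shows a -19.0 kcal/mol reaction energy in electronic energy between the minima at the two ends of the path at B3LYP-D3(BJ)/def2-SVP in the gas phase. The path has a -18.0 kcal/mol reaction energy in electronic energy between the minima at the two ends of the path at ωB97M-V/def2-TZVP//B3LYP-D3(BJ)/def2-SVP in the gas phase.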